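`CC[C:8]#[N+:3][N-:1]C.C=[C:4]=[CH2:5]`

Two bonds have to be made, C8-C4 and N1-C5, and none breaks outright: C8-N3 drops to a double bond and C4-C5 drops to a single bond. The whole change is `CC[C:8]#[N+:3][N-:1]C.C=[C:4]=[CH2:5]>>C=[C:4]1[C:8](CC)=[N:3][N:1](C)[CH2:5]1`.

The first reactant, `CC[C:8]#[N+:3][N-:1]C`, is a neutral molecule with its reacting atoms in the row C8, N3, N1. As drawn, a triple bond joins C8 to N3, N3 carries a formal positive charge, and N1, joined to N3 by a single bond, carries a formal negative charge. An ethyl group sits on C8, attached through its methylene carbon, and a methyl group sits on N1. None of these three atoms bears a hydrogen.

The second reactant, `C=[C:4]=[CH2:5]`, is a hydrocarbon of three carbons with two double bonds that share the central atom C4. C4 bears no hydrogen, while C5 and the unlabelled carbon at the far end each bear two. No substituent sits on this molecule. The double bond from C4 to the unlabelled carbon stays as drawn in the product.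

The product, `C=[C:4]1[C:8](CC)=[N:3][N:1](C)[CH2:5]1`, is a neutral five-membered ring with no formal charges, and its ring atoms run C4, C8, N3, N1, C5. The ethyl group stays on C8, which is now a ring carbon with a double bond to N3. The methyl group stays on N1, which is now a ring nitrogen bonded to N3 and C5. C5 has become the ring methylene, with its two hydrogens in place. C4 lies between C8 and C5 and carries the unlabelled carbon as an exocyclic methylene group.

As drawn, this reaction is a 1,3-dipolar cycloaddition of a nitrile imine to an alkene; a card of that class is counted over 33 such reactions that we have computed ourselves, each with a path that joins its two ends; all of them are computed here along the path that bonds the substituted carbon of the alkene to the carbon end of the dipole, and pair a nitrile imine with a 1,1-disubstituted alkene, allene, a doubly activated cyclic alkene or a doubly activated open-chain alkene. The level is ωB97M-V/def2-TZVP//B3LYP-D3(BJ)/def2-SVP in the gas phase, the energies are electronic, and a barrier counts from the separated molecules. On the card the middle eight tenths of the barriers run from 3.4 kcal/mol to 11.7 kcal/mol, around a median of 7.8 kcal/mol. As an estimate for a member left out, the median of the others has a mean absolute error of 3.2 kcal/mol; for 39% of the members it lies within two kcal/mol. This reaction's own estimate, made without it, is 7.7 kcal/mol. The barrier from the calculation itself is 8.2 kcal/mol. Among the card's barriers this one lies inside the span that holds eight of ten. The estimate missed by 0.5 kcal/mol, too low; that is smaller than the card's mean error of 3.2 kcal/mol. At the saddle point, C8-C4 measures 2.29 Å to 2.45 Å in eight of ten of the card's reactions, 2.35 Å by the card's estimate and 2.33 Å in the calculation; N1-C5 measures 2.18 Å to 2.43 Å in eight of ten of the card's reactions, 2.36 Å by the card's estimate and 2.49 Å in the calculation. The saddle point is early, judged by how far the bond changes have come.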